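Student: My reaction is `CC(=O)[C:2]#[N+:7][O-:9].FC(F)(F)[C:1]#[CH:6]>>CC(=O)[c:2]1[n:7][o:9][cH:6][c:1]1C(F)(F)F`. As drawn, from left to right, this step is a 1,3-dipolar cycloaddition of a nitrile oxide to an alkyne. Which bonds have to be made and broken here, and what barrier should I carry over to a further reaction of this class?

Tutor: Two bonds have to be made: C2-C1 and O9-C6. Each of them joins one molecule to the other. As drawn, no bond breaks outright. Two bonds change from triple to double instead: C2-N7 drops to a double bond, and C1-C6 drops to a double bond. N7-O9 is drawn as a single bond on both sides of the arrow.

Now take the molecules in turn. One is a nitrile oxide, and its carbon, C2, carries an acetyl group. C2 is triply bonded to N7, which bears a formal positive charge. O9 is singly bonded to N7 and bears a formal negative charge. The chain C2, N7, O9 therefore has C2 and O9 as its two ends, and these are the atoms that take up the new bonds. The other molecule is a terminal alkyne. C1 and C6 share its triple bond, C1 carries the trifluoromethyl group, and C6 carries the hydrogen. The pairing in this step is specific: C2 bonds to C1, the carbon with the trifluoromethyl group, and O9 bonds to C6, the carbon with the hydrogen. None of the bonds inside the acetyl group or the trifluoromethyl group changes. At the saddle point the reacting atoms C2, C1, C6, O9 and N7 form a ring of five atoms.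

The product is a neutral isoxazole, with a five-membered ring closed by the new bonds C2-C1 and O9-C6. The acetyl group on C2 and the trifluoromethyl group on C1 now stand on neighbouring ring atoms, and C6 bears its hydrogen next to the ring oxygen O9.

Counted from the separated molecules; in this class two molecules meet at the saddle point; all at B3LYP-D3(BJ)/def2-SVP, geometries and harmonic frequencies too, as ideal gases at 298.15 K and 1 atm each. A Gibbs free energy of activation adds to the electronic barrier the changes in zero-point energy, thermal enthalpy and, times minus the temperature, entropy. This reaction's barrier: 7.9 kcal/mol in electronic energy, 21.1 kcal/mol in free energy; the correction is +13.2 kcal/mol. Two molecules become one unit at the saddle point, so free motion turns into vibration: the entropy term alone comes to +12.9 kcal/mol. Over 118 counted reactions of the class: a median of +13.4 kcal/mol, +11.8 kcal/mol to +15.2 kcal/mol for four in five; here it lies inside that range. A margin of 1.8 kcal/mol around the electronic barrier plus 13.4 kcal/mol took in at least four in five of these reactions: keep it for a further reaction. Here: 7.9 kcal/mol plus 13.4 kcal/mol makes 21.3 kcal/mol, against 21.1 kcal/mol computed: 0.2 kcal/mol apart, inside the margin.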